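`C[C:9](C)=[S+:7][O-:6].CC(=O)OCC[C:1]#[CH:3]`

What has to be known at the outset is what sits where. C9 carries two methyl groups and is bonded to S7, and S7 carries O6, with a formal plus charge on S7 and a formal minus charge on O6. In the other molecule, C3 is the terminal alkyne carbon with its hydrogen, and C1 bears a chain of two methylene groups that ends in an ester group. Drawn out, the step is `C[C:9](C)=[S+:7][O-:6].CC(=O)OCC[C:1]#[CH:3]>>CC(=O)OCC[C:1]1=[CH:3][C:9](C)(C)[S:7][O:6]1`. As drawn, from left to right, this step is a 1,3-dipolar cycloaddition of a sulfine (a thiocarbonyl oxide) to an alkyne. C9-C3 and O6-C1 are the two new bonds, and the drawn product holds them in a ring of five atoms.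

Which number deserves the name of barrier for this step? What kind of energy does it count, and from what zero? A convention comes in here: unless something else is named, barriers are counted from the separated molecules and given in electronic energy, in the gas phase, at ωB97M-V/def2-TZVP//B3LYP-D3(BJ)/def2-SVP. On that convention the step has a barrier that comes to 22.6 kcal/mol above the separated molecules, in electronic energy at ωB97M-V/def2-TZVP//B3LYP-D3(BJ)/def2-SVP in the gas phase.

Does the sceptic have to accept the bare electronic energy? Take the zero-point energy next: the step shows a barrier that comes to 23.8 kcal/mol above the separated molecules, in electronic energy with zero-point energy at ωB97M-V/def2-TZVP//B3LYP-D3(BJ)/def2-SVP in the gas phase. And the enthalpy? Here the calculation arrives at a barrier that comes to 23.0 kcal/mol above the separated molecules, in enthalpy at ωB97M-V/def2-TZVP//B3LYP-D3(BJ)/def2-SVP in the gas phase.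

The free energy of activation is the difference in Gibbs free energy between the transition state and the reactants, the quantity that enters the rate of a step. For this saddle point the count comes out as a barrier that comes to 38.0 kcal/mol above the separated molecules, in free energy (harmonic, 1 atm) at ωB97M-V/def2-TZVP//B3LYP-D3(BJ)/def2-SVP in the gas phase. How much hangs on the treatment of the low modes? The answer lies in a barrier that comes to 38.2 kcal/mol above the separated molecules, in free energy (low modes after Grimme, 1 atm) at ωB97M-V/def2-TZVP//B3LYP-D3(BJ)/def2-SVP in the gas phase. And how much hangs on the standard state? The harmonic treatment then gives a barrier that comes to 36.1 kcal/mol above the separated molecules, in free energy (harmonic, 1 M) at ωB97M-V/def2-TZVP//B3LYP-D3(BJ)/def2-SVP in the gas phase. The treatment of the low modes gives a barrier that comes to 36.3 kcal/mol above the separated molecules, in free energy (low modes after Grimme, 1 M) at ωB97M-V/def2-TZVP//B3LYP-D3(BJ)/def2-SVP in the gas phase.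

All of these start from the separated molecules. Is that the only place to start? The two molecules also form a complex, a minimum at the reactant end of the path, and from there the step has a barrier that comes to 29.7 kcal/mol above the complex of the two partners, in electronic energy at ωB97M-V/def2-TZVP//B3LYP-D3(BJ)/def2-SVP in the gas phase. In free energy, the same minimum gives a barrier that comes to 33.7 kcal/mol above the complex of the two partners, in free energy (harmonic, 1 atm) at ωB97M-V/def2-TZVP//B3LYP-D3(BJ)/def2-SVP in the gas phase. How far apart do the two zeros lie? Counted from the complex of the two partners the barrier in electronic energy at B3LYP-D3(BJ)/def2-SVP in the gas phase is 11.7 kcal/mol higher than counted from the separated molecules. The depth of the complex is no sharp number here: in a double-zeta basis close partners borrow each other's basis functions, and that lowers both the complex and the transition state by a few kcal/mol against the separated molecules.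

Where does the step lead?

The step has a reaction energy that comes to -43.4 kcal/mol between the minima at the two ends of the path, in electronic energy at ωB97M-V/def2-TZVP//B3LYP-D3(BJ)/def2-SVP in the gas phase. The path shows a reaction energy that comes to -51.5 kcal/mol between the minima at the two ends of the path, in electronic energy at B3LYP-D3(BJ)/def2-SVP in the gas phase.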